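Let us begin with what the forecaster could see: the structures, the bonds that change, the level and the medium. What it could not see was any number of the calculation. We put the step on the board: `C[C@H:3]1[CH:4]=[C:9](C2CC2)[CH2:5][C:2](=O)[O:7]1>>C/[CH:3]=[CH:4]/[C:9](C1CC1)=[CH2:5].O=[C:2]=[O:7]`. The left side is a six-membered ring with one ring oxygen. Going round it we pass C3, C4, C9, C5, C2 and O7. C3 carries a methyl group, C9 carries a cyclopropyl group, C2 carries a carbonyl oxygen, and C4 and C9 share the double bond of the ring.

The step drawn here, read from left to right, is a retro-hetero-Diels-Alder loss of carbon dioxide from a 3,6-dihydro-2-pyranone to a diene.

Reading the two sides against each other, we see C5-C2 and C3-O7 break. C3-C4 and C5-C9 rise to double bonds, O7-C2 rises to a double bond in carbon dioxide, and C9-C4 drops to a single bond.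

Now the forecaster's reasoning. The forecaster reasoned that the climb would come from stretching two sigma bonds before the new pi system and the carbon dioxide have formed. It reasoned that the weak carbon-oxygen bond and the very stable carbon dioxide should bring the barrier down. The methyl group on C3 should stabilise positive character at that carbon, and the cyclopropyl group on C9 should donate into the growing diene. The forecaster concluded with one figure for the barrier. The forecaster reasoned that C3-O7 should stretch further than C5-C2 because it would be the weaker, more polarizable bond beside the methyl-bearing carbon. The forecaster guessed a length for each of the two. The forecaster pictured both bonds stretched with the diene not yet planar and carbon dioxide still bent. It concluded that the transition state would be central.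

We turn to the height of the climb, and here barriers are counted from the minimum at the reactant end of the path; unless something else is named they are given in electronic energy, in the gas phase, at ωB97M-V/def2-TZVP//B3LYP-D3(BJ)/def2-SVP. In the calculation, with the saddle point and the minima on both sides kept as optimised at B3LYP-D3(BJ)/def2-SVP, the barrier in electronic energy above the minimum at the reactant end of the path in the gas phase comes to 30.5 kcal/mol at B3LYP-D3(BJ)/def2-SVP, 30.6 kcal/mol at B3LYP/6-31G(d), 36.5 kcal/mol at M06-2X/6-311+G(d,p), 35.4 kcal/mol at PBE0-D3(BJ)/def2-SVP and 36.1 kcal/mol at ωB97M-V/def2-TZVP. The blind forecast of 36.0 kcal/mol for the barrier in electronic energy above the minimum at the reactant end of the path at ωB97M-V/def2-TZVP//B3LYP-D3(BJ)/def2-SVP in the gas phase came out 0.1 kcal/mol too low, which counts as a hit. The step as a whole comes with a reaction energy of 2.8 kcal/mol in electronic energy between the minima at the two ends of the path at ωB97M-V/def2-TZVP//B3LYP-D3(BJ)/def2-SVP in the gas phase.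

Take C5-C2. The optimised structures have a C5-C2 distance of 1.52 Å at the reactant end of the path and a C5-C2 distance of 1.69 Å at the transition state. The forecast of 2.00 Å for C5-C2 came out 0.31 Å too long.

Now C3-O7. The path carries it from a C3-O7 distance of 1.45 Å at the reactant end of the path to a C3-O7 distance of 2.27 Å at the transition state. The forecast of 2.20 Å for C3-O7 came out 0.07 Å too short, which counts as a hit.

A word on our yardstick for what comes next: the bond orders are of Wiberg's kind, in the IAO basis and the charges are IAO charges, at B3LYP-D3(BJ)/def2-SVP. How far has each bond come? For the two breaking bonds we have a C5-C2 bond order of 0.71 at the transition state and a C3-O7 bond order of 0.23. The bonds heading for the diene show a C5-C9 bond order of 1.19 and a C4-C3 bond order of 1.48. Alongside them stand an O7-C2 bond order of 1.49 and a C9-C4 bond order of 1.38. C5-C2 has made 26% of its change in bond order, and C3-O7 has made 74% of its change in bond order. On average the two breaking bonds stand at 50% of their change in bond order, with a synchronicity of 0.52 at the transition state. The blind forecast that the transition state would be central holds: the saddle point is central.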